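Start with what sits on the reacting atoms of the alkene `C/[CH:7]=[CH:1]\c1ccncc1`: C7 carries a methyl group and one hydrogen, and C1 carries one hydrogen and a pyridine ring, attached at the carbon opposite the ring nitrogen. As drawn, the methyl group and the pyridine ring stand cis across C7-C1. The other partner, `[CH2:4]=[S+:6][O-:5]`, has a bare methylene end, C4, double-bonded to S6, and S6 also holds O5. S6 carries the positive formal charge and O5 the negative one. The whole step as drawn is `[CH2:4]=[S+:6][O-:5].C/[CH:7]=[CH:1]\c1ccncc1>>C[C@H:7]1[CH2:4][S:6][O:5][C@H:1]1c1ccncc1`. The step drawn here, read from left to right, is a 1,3-dipolar cycloaddition of a sulfine (a thiocarbonyl oxide) to an alkene.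

Going through the labels, two bonds form: C4-C7 joins the methylene end of the sulfine to the methyl-bearing alkene carbon, and O5-C1 joins the oxygen end to the pyridine-bearing alkene carbon. C4-S6 drops to a single bond, and C7-C1 drops to a single bond. S6-O5 is drawn as a single line on both sides of the arrow. The pyridine ring and the methyl group stay as they are, with no bond inside either of them changing.

New in the product is a saturated ring of five atoms with sulfur and oxygen as neighbours, and the formal charges are gone. C1 now bears O5 beside the pyridine ring, C7 bears C4 beside the methyl group, and both are drawn as stereocentres.

The geometries come from B3LYP-D3(BJ)/def2-SVP; the barriers, electronic energies in the gas phase, count from the separated molecules. 17.3 kcal/mol at B3LYP/def2-SVP, 8.4 kcal/mol at B3LYP-D3(BJ)/def2-SVP: this step's barrier moves by -8.9 kcal/mol between the two. Of its class 423 steps are computed alike: for them that move has a median of -10.3 kcal/mol, and eight of ten lie between -12.4 kcal/mol and -8.1 kcal/mol: this step lies inside that span. In eight of ten or more of these steps the class's median, added to the barrier at B3LYP/def2-SVP, gave the barrier at B3LYP-D3(BJ)/def2-SVP to within 2.2 kcal/mol: on a next step of the class computed alike allow for that much. For this step too the sum came within the allowance: 7.0 kcal/mol, 1.4 kcal/mol from its barrier at B3LYP-D3(BJ)/def2-SVP. A basis as small as def2-SVP describes oxidised sulfur poorly. On the same geometries the more reliable ωB97M-V/def2-TZVP gives this step a barrier of 20.1 kcal/mol.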